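Which bonds form and which bonds change when the two molecules of `C[c:3]1[n:11][cH:7][cH:6][n:8][n:4]1.FC(F)(F)C(F)(F)[CH:10]=[CH2:5]>>C[C@@:3]12[N:11]=[CH:7][C@@H:6]([N:8]=[N:4]1)[CH2:5][C@@H:10]2C(F)(F)C(F)(F)F` combine? A methyl group sits on C3 of `C[c:3]1[n:11][cH:7][cH:6][n:8][n:4]1`, and a hydrogen sits on C6; a pentafluoroethyl group sits on C10 of `[CH2:5]=[CH:10]C(F)(F)C(F)(F)F`, and C5 is a methylene end. As drawn, from left to right, this step is a Diels-Alder reaction of an azine with an alkene or allene.

The azine is a six-membered ring of three nitrogen and three carbon atoms. The alkene holds its one double bond between C10 and C5. The product side is a single molecule, `C[C@:3]12[N:11]=[CH:7][C@H:6]([CH2:5][C@@H:10]1C(F)(F)C(F)(F)F)[N:8]=[N:4]2`, a bicycle with three bridges of two atoms each, and C3 and C6 are its bridgeheads. Two bonds form. C3-C10 forms between the ring carbon with the methyl group and the alkene carbon with the pentafluoroethyl group. C6-C5 forms between the ring carbon with the hydrogen and the methylene end. The methyl and pentafluoroethyl groups stand on neighbouring carbons in the product. No pair of atoms bonded on the left stands apart on the right. In the former ring, C3-N4 drops to a single bond, and C3-N11 drops to a single bond. N8-C6 drops to a single bond, and C7-C6 drops to a single bond. N4-N8 rises to a double bond, and N11-C7 rises to a double bond. In the former alkene, C10-C5 drops to a single bond. C3, C6 and C10 are stereocentres in the product as drawn.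

A reaction energy here is the product side's energy less the reactant side's, taken between the separate, relaxed molecules of the two sides; the geometries, the harmonic frequencies and the energies all come from one level, B3LYP-D3(BJ)/def2-SVP in the gas phase; the class is one in which two molecules become one. The correction of this step is +4.4 kcal/mol: its reaction energy is -14.5 kcal/mol in electronic energy and -10.1 kcal/mol with zero-point energy. Zero-point energy is what vibrations hold even at absolute zero; two molecules end as one, so free motion has turned into further vibrations, and the product side holds more zero-point energy. Whatever the class, over 22,029 computed steps in which two molecules become one, the largest with 28 non-hydrogen atoms, the median correction is +4.5 kcal/mol, four in five from +3.4 kcal/mol to +5.6 kcal/mol; where no class is known, add 4.5 kcal/mol to the electronic reaction energy and keep a margin of 1.1 kcal/mol. That margin comes from the classes counted, most of them cycloadditions, and holds less often outside them. Narrowed to this class (586 counted steps) the median correction is +4.1 kcal/mol and four in five fall between +3.6 kcal/mol and +4.6 kcal/mol; this step's own correction lies inside that range. On a further step of the class the estimate of the reaction energy with zero-point energy is its electronic reaction energy plus 4.1 kcal/mol, give or take 0.5 kcal/mol, as far as that range reaches from the median; what the margin covers is the correction's spread, not the error of a reaction energy. On this step, by the count of molecules alone, -14.5 kcal/mol plus 4.5 kcal/mol gives -10.0 kcal/mol, 0.1 kcal/mol from the computed -10.1 kcal/mol: inside the count's margin of 1.1 kcal/mol. The class's rule yields -14.5 kcal/mol plus 4.1 kcal/mol, that is -10.4 kcal/mol, and leaves 0.3 kcal/mol to the computed -10.1 kcal/mol: inside the class's margin of 0.5 kcal/mol; of the two the rule by the count of molecules lands nearer.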